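What do the drawn structures tell before any energy is known? In `Br[c:2]1o[cH:9][cH:5][cH:7]1` a five-membered ring holds one oxygen, flanked by C2 and C9. C2 bears the bromine, C9 a hydrogen. In `N#C/[CH:1]=[CH:3]/Cl` C1 bears the cyano group and C3 the chlorine, on opposite sides of the double bond. In the product `N#C[C@H:1]1[C@:2]2(Br)O[C@@H:9]([CH:5]=[CH:7]2)[C@@H:3]1Cl` the bonds C2-C1 and C9-C3 are new bonds. C7-C5 rises to a double bond, while C2-C7, C5-C9 and C1-C3 each drop to a single bond. The reacting atoms form a ring of six atoms at the transition state, and its shape is endo.

How high should the climb be? The forecaster reasoned that the cyano group would pull electron density out of the alkene and pair it well with the oxygen ring. It also expected a penalty for giving up the cyclic conjugation of that ring, so the barrier should be neither small nor prohibitive. The forecaster thought that the same penalty and the bicyclic skeleton would offset the energy won from the new bonds. It expected the bromine at the bridgehead and the three neighbouring substituents to trim the release further.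

A barrier needs a convention before it can be quoted: barriers are counted from the separated molecules; unless something else is named they are given in electronic energy, in the gas phase, at ωB97M-V/def2-TZVP//B3LYP-D3(BJ)/def2-SVP. The saddle point then stands at a barrier of 20.1 kcal/mol in electronic energy above the separated molecules at ωB97M-V/def2-TZVP//B3LYP-D3(BJ)/def2-SVP in the gas phase. On that height, the blind forecast of 22.0 kcal/mol for the barrier in electronic energy above the separated molecules at ωB97M-V/def2-TZVP//B3LYP-D3(BJ)/def2-SVP in the gas phase came out 1.9 kcal/mol too high, which counts as a hit. What lies on the product side? The adduct comes with a reaction energy in electronic energy between the separate, relaxed molecules of the two sides at ωB97M-V/def2-TZVP//B3LYP-D3(BJ)/def2-SVP in the gas phase that comes to -16.3 kcal/mol. The blind forecast of -15.0 kcal/mol for the reaction energy in electronic energy between the separate, relaxed molecules of the two sides at ωB97M-V/def2-TZVP//B3LYP-D3(BJ)/def2-SVP in the gas phase came out 1.3 kcal/mol too high, which counts as a hit.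

Which kind of energy is meant? With vibrations in the ground state, going from electronic energy to electronic energy with zero-point energy at B3LYP-D3(BJ)/def2-SVP in the gas phase raises the barrier, counted from the separated molecules, by 1.1 kcal/mol. The enthalpy of activation is the difference in enthalpy, thermal contributions included, between the saddle point and its starting point. For this step going from electronic energy to enthalpy at B3LYP-D3(BJ)/def2-SVP in the gas phase moves the barrier, counted from the separated molecules, by 0.4 kcal/mol, which counts as about the same. In free energy the same saddle point shows a barrier of 34.4 kcal/mol in free energy (harmonic, 1 atm) above the separated molecules at ωB97M-V/def2-TZVP//B3LYP-D3(BJ)/def2-SVP in the gas phase. How are the low modes treated? Handled after Grimme, they give a barrier of 35.0 kcal/mol in free energy (low modes after Grimme, 1 atm) above the separated molecules at ωB97M-V/def2-TZVP//B3LYP-D3(BJ)/def2-SVP in the gas phase. Which standard state? The other one yields a barrier of 33.1 kcal/mol in free energy (low modes after Grimme, 1 M) above the separated molecules at ωB97M-V/def2-TZVP//B3LYP-D3(BJ)/def2-SVP in the gas phase.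

From where is the count taken? The two partners form a complex, and from it the calculation finds a barrier of 25.5 kcal/mol in electronic energy above the complex of the two partners at ωB97M-V/def2-TZVP//B3LYP-D3(BJ)/def2-SVP in the gas phase. At the level of the geometry, counted from the complex of the two partners the barrier in electronic energy at B3LYP-D3(BJ)/def2-SVP in the gas phase is 7.1 kcal/mol higher than counted from the separated molecules. The depth of the complex is no sharp number here: in a double-zeta basis close partners borrow each other's basis functions, and that lowers both the complex and the transition state by a few kcal/mol against the separated molecules.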